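Let's begin with the frontier orbitals, and with the two molecules that own them: partner A is `[CH2:8]=[N+:5]=[N-:4]`, which bears N4, N5 and C8, and partner B is `CN([C:1]#[N:2])c1ccccc1`, which bears C1 and N2. The whole change, as drawn, is `[CH2:8]=[N+:5]=[N-:4].CN(c1ccccc1)[C:1]#[N:2]>>CN(c1ccccc1)[C:1]1=[N:2][N:4]=[N:5][CH2:8]1`. The step drawn here, read from left to right, is a 1,3-dipolar cycloaddition of a diazo compound to a nitrile. Before you read any energy, take the convention for this class: the level is B3LYP-D3(BJ)/def2-TZVP//B3LYP-D3(BJ)/def2-SVP in the gas phase and the energies are given in electronic energy, unless something else is named; a barrier is counted from the complex of the two partners. Now the orbitals. Partner A has the HOMO of partner A at -6.1 eV at B3LYP-D3(BJ)/def2-SVP and the LUMO of partner A at -1.4 eV at B3LYP-D3(BJ)/def2-SVP. Partner B has the HOMO of partner B at -6.2 eV at B3LYP-D3(BJ)/def2-SVP and the LUMO of partner B at -0.6 eV at B3LYP-D3(BJ)/def2-SVP. Which pairing of filled and empty orbital lies closer? The gap from the HOMO of partner A to the LUMO of partner B at B3LYP-D3(BJ)/def2-SVP, 5.5 eV, is larger than the gap from the HOMO of partner B to the LUMO of partner A at B3LYP-D3(BJ)/def2-SVP, 4.9 eV.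

Now put the orbitals aside and read the drawing atom by atom. Two bonds form, C8-C1 and N4-N2, and the product carries a ring of five atoms. C8 is the methylene end of the chain of three atoms, and N4 is its terminal nitrogen. C1 is the nitrile carbon, and it bears a nitrogen that carries a methyl group and a phenyl ring. C8-N5 drops to a single bond. C1-N2 is drawn triple on the left and double on the right. That leaves you with open questions. Where does the saddle point lie between the two ends? Which way does charge travel? What does it cost to bend each molecule into shape? And how high is the climb?

Take the geometry of the saddle point, where the reacting atoms form a ring of five. The optimised structure has C8-C1 at 2.04 Å and N4-N2 at 2.34 Å at the transition state. Set that beside the finished ring, with a C8-C1 distance of 1.50 Å at the product end of the path and an N4-N2 distance of 1.41 Å. For the bonding you need one more convention: the charges are IAO charges and the bond orders are of Wiberg's kind, in the IAO basis, at B3LYP-D3(BJ)/def2-SVP. How far along is each new bond? C8-C1 has covered 42% of the way to its product bond order at the transition state, and N4-N2 has covered 23% of the way to its product bond order. And the old bonds? At the saddle point you find a bond order of 1.21 for C8-N5 and a bond order of 2.39 for N5-N4. So where are we on the path? The transition state is early, and along the path the bonds change in one stage.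

Which way does the charge go? Partner A has given up 0.21 e of charge at the transition state, and partner B has taken up 0.21 e of charge at the transition state. Look at the two atoms of the new nitrogen contact. N4 carries a charge of -0.17 e on N4 at the reactant end of the path and then a charge of 0.01 e on N4 at the transition state. N2 carries a charge of -0.30 e on N2 at the reactant end of the path and then a charge of -0.38 e on N2 at the transition state.

What about the price of bending? The electronic distortion energy of partner B at B3LYP-D3(BJ)/def2-SVP in the gas phase, 18.2 kcal/mol, is smaller than that of partner A, 19.3 kcal/mol. What do the bent molecules get back from each other? Their contact brings an electronic interaction energy of -18.3 kcal/mol between the two distorted partners at the transition state at B3LYP-D3(BJ)/def2-SVP in the gas phase.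

So how high is the climb? The calculation gives a 27.0 kcal/mol barrier in electronic energy above the complex of the two partners at B3LYP-D3(BJ)/def2-TZVP//B3LYP-D3(BJ)/def2-SVP in the gas phase. And where does the step end? The computed path closes with a reaction energy of -12.1 kcal/mol in electronic energy between the minima at the two ends of the path at B3LYP-D3(BJ)/def2-TZVP//B3LYP-D3(BJ)/def2-SVP in the gas phase. This step's reaction energy is better taken from ωB97M-V/def2-TZVP, which on the same geometries gives -19.4 kcal/mol.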